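`O=C1C[N:1]2[CH2:7][CH2:5][C@@H:3]12`

Start with the bonds you have to make and break: C5-C3, N1-C7, C7-C5 and N1-C3 are the four to keep your eye on in `O=C1C[N:1]2[CH2:7][CH2:5][C@@H:3]12>>[CH2:7]=[CH2:5].O=C1C[N:1]=[CH:3]1`. The steps of its class are taken from two public data sets and computed anew: those in which the same pattern of bonds between the same elements forms, breaks and changes in order.

What are you looking at on the left? One bicyclic molecule, built from two four-membered rings that share the bond N1-C3. Walk round one ring: N1, C7, C5, C3, and back to N1. C7 and C5 are both methylene groups. The other ring runs from N1 through an unlabelled methylene group to a carbonyl carbon, and from there to C3.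

What sits on the reacting atoms? N1 carries three bonds to carbon and no hydrogen: one to C7, one to C3 and one to that unlabelled methylene group. C3 carries one hydrogen, and its other neighbours are N1, C5 and the carbonyl carbon, which makes it the stereocentre of the molecule as drawn. C5 and C7 each carry two hydrogens. No atom bears a formal charge.

So what has to happen? C5-C3 breaks and N1-C7 breaks, and these two bonds are all that ties the pair C5 and C7 to the rest of the molecule. C7-C5 rises to a double bond, and that pair leaves as ethene. N1-C3 rises to a double bond inside the carbonyl ring, which stays four-membered and now holds a carbon-nitrogen double bond next to the carbonyl group, with the stereocentre gone. At the saddle point, N1, C3, C5 and C7 form a ring of four atoms.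

Barriers from the minimum at the reactant end of the path, in electronic energy, in the gas phase, on geometries optimised at B3LYP-D3(BJ)/def2-SVP. 84.1 kcal/mol at B3LYP/def2-SVP, 84.0 kcal/mol at B3LYP-D3(BJ)/def2-SVP: this step's barrier moves by -0.1 kcal/mol between the two. The class's own record, 85 steps computed alike: a median move of -0.5 kcal/mol, eight of ten from -0.8 kcal/mol to +0.1 kcal/mol: this step lies inside that span. A small median move, -0.5 kcal/mol: what counts on a next step of this class computed alike is the allowance, 0.6 kcal/mol around the barrier at B3LYP/def2-SVP with the median added: it held in eight of ten or more of these steps. This step's own sum, 83.6 kcal/mol, misses its barrier at B3LYP-D3(BJ)/def2-SVP by 0.4 kcal/mol: within the allowance; taken as it is, the barrier at B3LYP/def2-SVP misses that at B3LYP-D3(BJ)/def2-SVP by 0.1 kcal/mol; this step is one of the 85 steps counted.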